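Notes to self on the bromofuran cycloaddition, forecast against calculation. What the forecaster could see: the two drawn reactants, the drawn product, the list of bonds that change, and the level and medium that were asked for. What it could not see: any energy, any length, any bond order from the calculation.

Structures to start with. The whole reaction is `Br[c:5]1o[cH:8][cH:4][cH:7]1.C/[CH:3]=[CH:9]\C#N>>C[C@H:3]1[C@:5]2(Br)O[C@@H:8]([CH:4]=[CH:7]2)[C@H:9]1C#N`. For naming, partner A is `Br[c:5]1[cH:7][cH:4][cH:8]o1`, which bears C4, C5, C7 and C8, and partner B is `C/[CH:3]=[CH:9]\C#N`, which bears C3 and C9. In partner A the bromine sits on C5, and C5 and C8 are the two ring carbons next to the ring oxygen. In partner B the methyl group sits on C3 and the cyano group on C9. C5-C3 forms and C8-C9 forms, so a new carbon ring closes with the oxygen as a bridge across it. As drawn, C7-C4 rises to a double bond, while C5-C7 drops to a single bond, C4-C8 drops to a single bond and C3-C9 drops to a single bond. The reacting atoms form a ring of six atoms at the transition state, and the arrangement is endo.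

Now the forecast, retold briefly. The forecaster reasoned that the oxygen heterocycle would have to give up its cyclic stabilisation on the way to the bicyclic ether. It thought that the methyl-bearing alkene would take up electrons only weakly. The forecaster argued that the cyano group would still bring the alkene's empty orbital down in energy, and that the bromine would change the character of the four-carbon partner hardly at all. From these points it expected a barrier that would be noticeable for a cycloaddition without being prohibitive.

For the lengths, the forecaster reasoned that C3 would carry the greater weight in the alkene's empty orbital, so that C5-C3 should on electronic grounds be the tighter contact. It thought that the bromine on C5 and the methyl group on C3 would press against each other along that same forming bond and would push it outward. C8-C9 was expected to close in freely, since the forecaster pictured nothing in its way. The forecaster concluded that the two effects would almost cancel, and that C8-C9 should end up the tighter of the two forming bonds. For the position of the saddle point, the forecaster judged that the energy released would be middling, so the transition state should sit midway along the path.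

On to the calculation, geometry ahead of energy. As for the overall course, the path runs in one stage. The optimised saddle point has C5-C3 measuring 2.02 Å at the transition state. On this bond, the forecast of 2.32 Å for C5-C3 is 0.30 Å longer than the calculated value. The other new contact comes out as C8-C9 measuring 2.23 Å. The forecast of 2.18 Å for C8-C9 is 0.05 Å shorter than the calculated value and counts as a hit. Side by side, C5-C3 at the transition state, 2.02 Å, is shorter than C8-C9, 2.23 Å. The forecast that C8-C9 would be the tighter of the two forming bonds does not hold.

Next question: how far has the bonding come at that geometry? A convention is needed here: charges are IAO charges and bond orders are Wiberg bond orders in the IAO basis, at B3LYP-D3(BJ)/def2-SVP. In these terms C5-C3 has covered 51% of the way to its product bond order at the transition state, and C8-C9 has covered 39% of the way to its product bond order. For the pair, on average the two forming bonds stand at 45% of their change in bond order. Where the saddle point sits: the blind forecast that the transition state would be central holds: the saddle point is central.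

Energies come at the end of these notes. The convention for them: barriers are counted from the separated molecules; unless something else is named they are given in electronic energy, in the gas phase, at PBE0-D3(BJ)/def2-TZVP//B3LYP-D3(BJ)/def2-SVP. The product side gives a -15.4 kcal/mol reaction energy in electronic energy between the separate, relaxed molecules of the two sides at PBE0-D3(BJ)/def2-TZVP//B3LYP-D3(BJ)/def2-SVP in the gas phase. For the climb, the computed result is a barrier in electronic energy above the separated molecules at PBE0-D3(BJ)/def2-TZVP//B3LYP-D3(BJ)/def2-SVP in the gas phase that comes to 16.1 kcal/mol. Set against that number, the blind forecast of 18.5 kcal/mol for the barrier in electronic energy above the separated molecules at PBE0-D3(BJ)/def2-TZVP//B3LYP-D3(BJ)/def2-SVP in the gas phase lies 2.4 kcal/mol over the calculated value.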